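`[Pd+:1]<-1<-2(<-[P:5](C)(C)CCC[P:3]1(C)C)(<-[CH:2](C#N)=[CH2:4]2)[c:6]1ccc(N(O)[C@@H]2CC=C[C@H]2OC)nc1`

The organic partner is a pyridine ring bonded to Pd1 through C6, and an amino nitrogen attached to that ring carries a hydroxyl group and a cyclopentene ring with a methoxy group. Pd1 also holds an alkene side-on through C2 and C4, with a cyano group on C2. The step reads: `[Pd+:1]<-1<-2(<-[P:5](C)(C)CCC[P:3]1(C)C)(<-[CH:2](C#N)=[CH2:4]2)[c:6]1ccc(N(O)[C@@H]2CC=C[C@H]2OC)nc1>>[Pd+:1]<-1<-2<-3(<-[P:5](C)(CCC[P:3]1(C)C)C)[C@@H:2](C#N)[CH2:4][c:6]13[cH]2nc(cc1)N([C@H]1[C@@H](C=CC1)OC)O`

An arrow in the drawing marks a ligand atom that lends electrons to the metal, and neighbouring carbons with arrows are held side-on as one unit. In the starting complex Pd1 carries bis(dimethylphosphino)propane. The complex is a cation with one charge, computed without a counterion. What happens here is the shift of an aryl carbon from cationic palladium to a bound alkene. As drawn, C6-C4 forms, Pd1-C4 breaks, Pd1-C6 loosens, Pd1-C2 becomes a sigma bond and C2-C4 drops from a double to a single bond. The origin of both geometries and energies is a neural network potential, OrbMol v2. At the start C6 stands across Pd1 from P5, at the end C2 from P3; rearranged forms were left out. At the start the alkene already lies in the plane of the other ligands, and the cost of turning it from an upright form is not counted.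

The forecaster was given the drawing, the kind of step, the method and a note on the starting form, but no number. The forecaster took C4 to be the aryl group's target, the less hindered end of the alkene, which left Pd1 on C2, where the cyano group stabilised negative charge. It judged the alkene polarised by the cationic metal and a good acceptor for the aryl group, though it mistakenly took the alkene to be held mainly by electrons given back from Pd1, and so somewhat harder to slip out of the plane; on cationic palladium an alkene is held mainly by the electrons it lends to the metal. The amino-type group on the pyridine ring enriched the aryl group and seemed to help a little, while the distant cyclopentene and hydroxylamine portion seemed to count for little. The strongly donating diphosphine, with its wide angle at the metal, pushed the aryl group and the alkene together, and P5 weakened Pd1-C6, which led the forecaster to a moderate barrier for a cationic insertion. A new carbon-carbon sigma bond, together with a side-on contact between metal and arene that filled the vacant site, made the step clearly downhill in its view. At the saddle point it pictured a four-centred geometry, with Pd1-C6 only modestly stretched, as the aryl carbon stayed bridged to the metal.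

OrbMol v2 aims to copy ωB97M-V/def2-TZVPD, and a small network taught at that level on like steps corrected the electronic energies. Energies come first, distances after. Energies are gas-phase electronic energy, measured from the starting minimum. The computation finds an activation barrier of 3.0 kcal/mol. The barrier belongs to a single starting conformer. The guess for the barrier, 14.0 kcal/mol, lay 11.0 kcal/mol too high. The step ends 30.4 kcal/mol below its start, and the profile gives 33.4 kcal/mol for the reverse step. The guess of -17.0 kcal/mol for end minus start lay 13.4 kcal/mol too high.

At the saddle point C6-C4 is 2.10 Å; it is 2.61 Å in the first minimum and 1.52 Å in the second minimum. On C6-C4 at the transition state the forecaster said 2.03 Å, which is 0.07 Å too short. Pd1-C6 is 2.07 Å in the first minimum and 2.12 Å at the transition state. For Pd1-C6 in the transition structure the guess stood at 2.13 Å, 0.01 Å too long. Pd1-C4 is 2.38 Å in the first minimum, 2.34 Å at the transition state and 2.75 Å in the second minimum. In the first minimum C2-C4 is 1.36 Å, at the saddle point 1.42 Å, in the second minimum 1.53 Å. Pd1-C2 runs from 2.16 Å in the transition structure to 2.08 Å in the second minimum. Pd1-P5 is 2.38 Å in the first minimum, 2.32 Å in the transition state and 2.25 Å in the second minimum. Pd1-P3 goes from 2.28 Å through 2.31 Å in the transition structure to 2.37 Å. The ring that moved stays on Pd1 at the end, side-on through C6 and its neighbour.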